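In `CO[C:1](=[CH2:8])[CH-:4][N+:6](C1OCCO1)=[CH2:7]` a methoxy group sits on C1, and C1 is joined by a double bond to the methylene end C8. Next to C1 stands C4, which carries the formal negative charge. Next to C4 stands N6, which carries the formal positive charge. N6 also bears a five-membered ring with two oxygens, attached through the carbon between them, and a double bond to the second methylene end, C7.

The product is `CO[C:1]1=[CH:4][N:6](C2OCCO2)[CH2:7][CH2:8]1`. Its new bond C7-C8 closes a five-membered ring made of C1, C4, N6, C7 and C8. In the same step C4-C1 rises to a double bond, N6-C7 drops to a single bond and C1-C8 drops to a single bond. The formal charges on C4 and N6 are gone from the drawing.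

As drawn, from left to right, this step is a 1,5-electrocyclisation of a C-vinyl azomethine ylide.

How high is the saddle point of this ring closure, and how far does that number differ from one level to another? How much energy does the closure release at each level? The saddle point and the minima on both sides come from one optimisation at B3LYP-D3(BJ)/def2-SVP, and each other level named here is a single point on those structures.

The level is B3LYP-D3(BJ)/def2-SVP in the gas phase, the energies are given in electronic energy and a barrier is counted from the reactant at its lowest located minimum, unless something else is named.

The closure of C7-C8 faces a barrier that comes to 11.5 kcal/mol in electronic energy above the reactant at its lowest located minimum at B3LYP-D3(BJ)/def2-SVP in the gas phase. The next level on these structures yields a barrier that comes to 11.4 kcal/mol in electronic energy above the reactant at its lowest located minimum at M06-2X/def2-TZVP//B3LYP-D3(BJ)/def2-SVP in the gas phase. Another single point brings a barrier that comes to 10.1 kcal/mol in electronic energy above the reactant at its lowest located minimum at PBE0-D3(BJ)/def2-TZVP//B3LYP-D3(BJ)/def2-SVP in the gas phase. The remaining single point returns a barrier that comes to 10.5 kcal/mol in electronic energy above the reactant at its lowest located minimum at ωB97X-D/def2-SVP//B3LYP-D3(BJ)/def2-SVP in the gas phase.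

Now the energy of the whole step. On the optimised structures the calculation has a reaction energy that comes to -39.5 kcal/mol in electronic energy between the reactant and the product, each at its lowest located minimum at B3LYP-D3(BJ)/def2-SVP in the gas phase. Then comes a reaction energy that comes to -44.7 kcal/mol in electronic energy between the reactant and the product, each at its lowest located minimum at M06-2X/def2-TZVP//B3LYP-D3(BJ)/def2-SVP in the gas phase. Next stands a reaction energy that comes to -45.0 kcal/mol in electronic energy between the reactant and the product, each at its lowest located minimum at PBE0-D3(BJ)/def2-TZVP//B3LYP-D3(BJ)/def2-SVP in the gas phase. The remaining single point has a reaction energy that comes to -48.2 kcal/mol in electronic energy between the reactant and the product, each at its lowest located minimum at ωB97X-D/def2-SVP//B3LYP-D3(BJ)/def2-SVP in the gas phase.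

What separates each barrier from the one at the level of the optimisation?

In electronic energy in the gas phase, the change from B3LYP-D3(BJ)/def2-SVP to M06-2X/def2-TZVP//B3LYP-D3(BJ)/def2-SVP moves the barrier, counted from the reactant at its lowest located minimum, by 0.1 kcal/mol: the two values count as about the same. Turning to the next level, in electronic energy in the gas phase, the change from B3LYP-D3(BJ)/def2-SVP to PBE0-D3(BJ)/def2-TZVP//B3LYP-D3(BJ)/def2-SVP lowers the barrier, counted from the reactant at its lowest located minimum, by 1.4 kcal/mol. For the remaining single point, in electronic energy in the gas phase, the change from B3LYP-D3(BJ)/def2-SVP to ωB97X-D/def2-SVP//B3LYP-D3(BJ)/def2-SVP moves the barrier, counted from the reactant at its lowest located minimum, by 1.0 kcal/mol: the two values count as about the same.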